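The reactant is formic anhydride as drawn: two formyl groups joined through one bridging oxygen atom. The products are carbon dioxide and formaldehyde.

`O=[CH:5][O:9][CH:1]=O>>O=[C:1]=[O:9].O=[CH2:5]`

One hydrogen atom passes from its formyl carbon to the other formyl carbon, and the bridge is cut on one side: C5-H1 forms, while C1-H1 and C5-O9 break. The reacting atoms form a ring of four atoms at the transition state. For the far side of that path, the product end of the path is one complex in which the product molecules lie side by side.

Reactant end of the path, transition state, product end: in that order, the named atoms' IAO charges, at B3LYP-D3(BJ)/def2-SVP, in e: H1 0.13, 0.03, 0.11; C1 0.40, 0.53, 0.68; O9 -0.33, -0.42, -0.36; C5 0.41, 0.31, 0.15. C1 is the formyl carbon that ends in carbon dioxide; it carries H1, a carbonyl oxygen and the bridging O9 in the drawing, and on the way to the transition state C1 has become more positive by 0.13 e: the largest such shift among the named atoms. By the transition state about half of the shift in charge on the named atoms has taken place.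

The Wiberg bond orders (IAO basis, at B3LYP-D3(BJ)/def2-SVP) of the bonds that change, again at the reactant end of the path, the transition state and the product end: C5-H1 0.00, 0.35, 0.91; C1-H1 0.89, 0.47, 0.00; C5-O9 1.03, 0.38, 0.00; C1-O9 0.97, 1.42, 1.91. C5-O9 is the bond between the bridging oxygen and the formyl carbon that ends in formaldehyde, and C5-H1 is the new bond from that same carbon to the migrating hydrogen; at the transition state C5-O9, which breaks, has gone through 63% of its change in bond order, the most among the bonds that form or break, and C5-H1, which forms, through 38%, the least. C1 is an end of neither bond: in the drawing it sits next to both, attached to O9 and to H1. A synchronicity of 1 would mean that the bonds that form or break (C5-H1, C1-H1 and C5-O9) have all gone through the same share of their change in bond order at the transition state; it is 0.86, and the bonds that only change their order are not counted in it. The transition state has a single imaginary frequency of 978i cm-1; of the stretching of the three forming and breaking bonds in that mode C5-H1 makes up the largest share, 53%. For the passage of H1 across the four-membered ring the calculation gives a barrier in electronic energy above the minimum at the reactant end of the path at ωB97M-V/def2-TZVP//B3LYP-D3(BJ)/def2-SVP in the gas phase that comes to 56.8 kcal/mol.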